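Groups on the reacting atoms, straight from the drawing: `C1(C=O)=CCC[C@H]([C@@]2(Oc3ccc(O)cc3C2=O)C1)[C@]([O-:3])([NH2+:9]CCC)OCC(F)(F)F.[nH:7]1[c:4](cccc1)=[O:8]>>O([C@]([NH:9]CCC)([OH:3])[C@@H]1CCC=C(C=O)C[C@]21C(=O)c1c(ccc(O)c1)O2)CC(F)(F)F.[c:4]1([n:7]cccc1)[OH:8]`. On the left, N9 carries a propyl group, H9, a second hydrogen and a formal plus charge. O3 carries a formal minus charge. N9 and O3 sit on the same tetrahedral carbon, which also bears a trifluoroethoxy group and a ring carbon. In the pyridone, N7 is a ring nitrogen carrying H7, and its ring neighbour C4 carries O8 as a carbonyl oxygen. On the right, both charges are gone: O3 carries the former H7, O8 carries the former H9, and N7 has no hydrogen. Two bonds form, O3-H7 and H9-O8, and two break, N9-H9 and N7-H7. The change drawn is a proton relay via 2-pyridone that turns a zwitterionic tetrahedral adduct into the neutral one.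

What does the saddle point look like? Which hydrogen sits nearer its new oxygen? H9-O8 in the transition structure, 1.49 Å, is longer than O3-H7, 1.15 Å. And which of the two bonds under cleavage is stretched further? N7-H7 at the transition state, 1.34 Å, is longer than N9-H9, 1.10 Å. For comparison, the reactant side has N9-H9 of length 1.04 Å at the path's reactant end and N7-H7 measuring 1.05 Å at the reactant end of the path. The product side has O3-H7 measuring 0.99 Å at the path's product end and H9-O8 measuring 1.00 Å at the product end.

How far has each bond changed at the saddle point? The Wiberg bond orders are those of GFN2-xTB. For the two forming bonds, the transition state has an O3-H7 bond order of 0.50 at the transition state and an H9-O8 bond order of 0.19. For the two breaking bonds, it has an N9-H9 bond order of 0.69 and an N7-H7 bond order of 0.37. And what about the carbonyl of the pyridone, drawn double on the left? The saddle point holds an O8-C4 bond order of 1.37.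

Now the energy: how high is the climb, and where does the step finish? Energies and geometries were produced by OrbMol v2, a neural network potential. The zero is the starting minimum, with gas-phase electronic energy, unless noted; at the start of the path the molecules lie together as a single complex. The computation yields a barrier that comes to 4.2 kcal/mol. For the step as a whole, it finds a -2.5 kcal/mol reaction energy from the first minimum to the last, the products staying together as one complex. The path was followed from one starting conformer. The potential aims to copy ωB97M-V with def2-TZVPD. A fit to DFT on steps of this kind lowered the energy of the saddle point by three tenths of a kcal/mol.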